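`C[N:6]([SiH3:7])[CH:2]=[O:1]`

Look at what stays the same in both reactions. Each starts from an amide with a silyl group on the nitrogen N6. N6 also carries a methyl group, and C2 is double-bonded to O1. What does the silyl group do? It moves from nitrogen to oxygen, and you can follow that in the hydrogen member, `C[N:6]([SiH3:7])[CH:2]=[O:1]>>C/[N:6]=[CH:2]/[O:1][SiH3:7]`. Read the drawing atom by atom: Si7-O1 forms, Si7-N6 breaks, C2-O1 drops to a single bond and N6-C2 rises to a double bond.

Now take the second reaction, in which `COc1cccc([C:2](=[O:1])[N:6](C)[SiH3:7])c1` becomes `C/[N:6]=[C:2](/[O:1][SiH3:7])c1cccc(OC)c1`. The reacting atoms carry the same labels and undergo the same bond changes. So what is different? One group: the hydrogen on C2 is replaced by a 3-methoxyphenyl group. Where does that put the change? Directly on C2. As drawn, C2 makes no new bond and breaks none, though its bonds to O1 and N6 change order. O1 and N6, the two atoms that exchange Si7, are its neighbours.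

That leaves you with three questions. What happens to the barrier? What happens to the bonds around silicon at the transition state? And where does the step end?

Take the barrier first. The level is ωB97M-V/def2-TZVP//B3LYP-D3(BJ)/def2-SVP in the gas phase and the energies are given in electronic energy, unless something else is named; a barrier is counted from the reactant at its lowest located minimum. For the change of group on C2, going from the hydrogen member to the 3-methoxyphenyl member lowers the barrier in electronic energy above the reactant at its lowest located minimum at ωB97M-V/def2-TZVP//B3LYP-D3(BJ)/def2-SVP in the gas phase by 4.2 kcal/mol, from 13.9 kcal/mol to 9.7 kcal/mol.

Now look at the two transition states. The group stands on C2, and O1 is joined to C2. The bond to ask about next is Si7-O1, the new bond. How long is it in each member? Si7-O1 at the transition state of the 3-methoxyphenyl member, 1.91 Å, is shorter than that bond at the transition state of the hydrogen member, 1.95 Å.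

Turn then to Si7-N6, the bond that breaks. The bond orders are of Wiberg's kind, in the IAO basis, at B3LYP-D3(BJ)/def2-SVP. Set side by side, the two members are about the same in the Si7-N6 distance, the mean share of their change in bond order that the two forming and breaking bonds have made and the synchronicity, all at the transition state. And where on the path does the saddle point stand? The transition state is central in both members.

What about the end of the step? Both products carry Si7 on O1, with a double bond between N6 and C2. The reaction energy in electronic energy between the separate, relaxed molecules of the two sides at ωB97M-V/def2-TZVP//B3LYP-D3(BJ)/def2-SVP in the gas phase for the hydrogen member, 2.6 kcal/mol, and that for the 3-methoxyphenyl member, 3.2 kcal/mol, are about the same.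

Take a last look at the two barriers: how do they stand where the geometries were optimised? The barrier in electronic energy above the reactant at its lowest located minimum at B3LYP-D3(BJ)/def2-SVP in the gas phase for the hydrogen member, 16.5 kcal/mol, is higher than that for the 3-methoxyphenyl member, 11.2 kcal/mol.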